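`FC(F)(F)[C:5]#[N+:4][O-:1].C[C:6](C)=[CH:2]c1ccoc1`

Two bonds have to be made, C5-C6 and O1-C2, and none of the drawn bonds breaks outright; here is the whole step on the board: `FC(F)(F)[C:5]#[N+:4][O-:1].C[C:6](C)=[CH:2]c1ccoc1>>C[C:6]1(C)[C:5](C(F)(F)F)=[N:4][O:1][C@H:2]1c1ccoc1`. The step drawn here, read from left to right, is a 1,3-dipolar cycloaddition of a nitrile oxide to an alkene.

Let us read the left side atom by atom, unhurried. In the nitrile oxide a chain runs from O1 through N4 to C5, with a formal plus on N4, a formal minus on O1 and a triple bond between N4 and C5. C5 carries the trifluoromethyl group. In the alkene, C6 and C2 share a double bond. C6 carries two methyl groups; C2 carries one hydrogen and a furan ring.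

Now the right side. O1, N4, C5, C6 and C2 stand in one ring of five atoms. O1 is bonded to C2, C5 is bonded to C6, and O1 stays bonded to N4. The formal charges are gone. C5-N4 drops from a triple to a double bond, and C6-C2 drops to a single bond. C6 still holds its two methyl groups, and C2 its hydrogen and furan ring. So each end of the chain meets one end of the double bond: C5 meets C6, and O1 meets C2.

Two things stay open on this board: where the saddle point comes, and how the two new bonds share out their change. We agree on how to read the energies: unless the sentence names something else, read every energy as electronic energy at B3LYP-D3(BJ)/def2-SVP in the gas phase and every barrier as measured from the complex of the two partners. Charges are IAO charges and bond orders are Wiberg bond orders in the IAO basis.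

We keep our eyes on C5 and C6, and on O1 and C2, as we walk along the path. In the calculation, once 1% of the stretch of the path in which the bonds change lies behind, the electronic energy at B3LYP-D3(BJ)/def2-SVP in the gas phase has come to 10.6 kcal/mol above the complex of the two partners; C5-C6 measures 2.53 Å (bond order 0.06), O1-C2 measures 2.74 Å (0.04).

Where does the transition state lie? The transition state comes at 25% of the stretch of the path in which the bonds change. How far have the two forming bonds changed there? At the transition state the two forming bonds stand, on average, at 25% of their change in bond order; under 40% counts as early and over 60% as late, so it is early; the per cent of the stretch measures something else, the place on the way. How high does the saddle point stand? The calculation gives a 15.5 kcal/mol barrier at B3LYP-D3(BJ)/def2-SVP in the gas phase, in electronic energy, above the complex of the two partners, and beside it stands a 19.6 kcal/mol barrier at ωB97M-V/def2-TZVP//B3LYP-D3(BJ)/def2-SVP in the gas phase, in electronic energy, above the complex of the two partners.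

Do C5-C6 and O1-C2 change together, or one after the other? Along the path O1-C2 lags behind C5-C6. C5-C6 has made half of its change by 36% of the stretch of the path in which the bonds change, and O1-C2 has made half of its change by 59% of that stretch.

On the computed path we turn again to C5-C6 and O1-C2. Once 96% of the stretch of the path in which the bonds change lies behind, the electronic energy at B3LYP-D3(BJ)/def2-SVP in the gas phase has come to 26.2 kcal/mol below the complex of the two partners; C5-C6 measures 1.55 Å (bond order 0.95), O1-C2 measures 1.64 Å (0.80). From the point at 96% of that stretch the energy has 10.8 kcal/mol yet to fall to the minimum at the product end of the path. The calculation finds a reaction energy of -37.0 kcal/mol at B3LYP-D3(BJ)/def2-SVP in the gas phase, in electronic energy, between the minima at the two ends of the path. On the same geometries the more reliable ωB97M-V/def2-TZVP gives this step a reaction energy of -48.3 kcal/mol.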